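On seeing the structures the forecaster thought of a single shift around six atoms, with no stop on the way. The reactant is `C[C:9]([O:7][C@@H:2](OC(F)(F)F)[CH:5]=[CH2:4])=[CH2:8]` and the product is `C[C:9](=[O:7])[CH2:8][CH2:4]/[CH:5]=[CH:2]/OC(F)(F)F`. The drawn structures say this: C8-C4 forms, O7-C2 breaks, C9-O7 rises to a double bond, C2-C5 rises to a double bond, C8-C9 drops to a single bond, and C5-C4 drops to a single bond. The reacting atoms C8, C9, O7, C2, C5 and C4 close a ring of six atoms at the saddle point, and its shape is a boat.

What did the forecaster make of the substituents? The forecaster reasoned that the methyl group on C9 should help the shift a little. It thought that the trifluoromethoxy group on C2 would steady positive character on that carbon as its bond to the ether oxygen stretches. That bond should therefore be stretched clearly at the saddle point, and the new carbon-carbon bond was expected to stay long. The forecaster judged that the trifluoromethyl group would damp this help. The forecaster assumed that the boat would cost some energy against a chair, so the barrier was expected to sit somewhat above that of an ordinary chair case. With breaking advanced and making delayed, the forecaster concluded that the saddle point would be neither early nor late but central.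

What has to be known before anything else? The geometry of the saddle point, and whether it is a true one. The optimised structure has a single imaginary frequency of 416i cm-1. How is that motion divided between the two bonds? In the computed mode, of the stretching of the two forming and breaking bonds in the imaginary mode, C8-C4 makes up 49%, and of the stretching of the two forming and breaking bonds in the imaginary mode, O7-C2 makes up 51%.

Now the new carbon-carbon bond. The saddle point shows a C8-C4 distance of 2.43 Å at the transition state, to be set beside a C8-C4 distance of 1.53 Å at the product end of the path. On this distance, the blind forecast of 2.32 Å for C8-C4 at the transition state is 0.11 Å shorter than the calculated value and counts as a hit.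

How long is the carbon-oxygen bond that is given up? It starts from an O7-C2 distance of 1.40 Å at the reactant end of the path and the calculation finds an O7-C2 distance of 1.94 Å at the transition state. The forecast of 2.10 Å for O7-C2 is 0.16 Å longer than the calculated value.

A length alone does not tell how much of a bond is left. A definition is needed here: by bond order is meant the Wiberg bond order in the IAO basis, by charge the IAO charge, at B3LYP-D3(BJ)/def2-SVP. By that count the saddle point carries a C8-C4 bond order of 0.28 at the transition state and an O7-C2 bond order of 0.39. Expressed as progress, C8-C4 has made 28% of its change in bond order, while O7-C2 has made 59% of its change in bond order. What of the four bonds that only change their order? Two of them stand at a C9-O7 bond order of 1.36 and a C2-C5 bond order of 1.33. The other two stand at a C8-C9 bond order of 1.50 and a C5-C4 bond order of 1.56. Where does that place the saddle point along the path? On average the two forming and breaking bonds stand at 43% of their change in bond order. As to the position, the blind forecast that the transition state would be central holds: the saddle point is central.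

The last question is the height of the climb, and a height needs a convention. For all energies that come now, barriers are counted from the reactant at its lowest located minimum; unless something else is named they are given in electronic energy, in the gas phase, at ωB97M-V/def2-TZVP//B3LYP-D3(BJ)/def2-SVP. Does the medium matter for the height? In the computed continuum, going from the gas phase to the SMD (solvation model based on density) continuum model of toluene at B3LYP-D3(BJ)/def2-SVP, in electronic energy, moves the barrier, counted from the reactant at its lowest located minimum, by 0.6 kcal/mol, which counts as about the same. For the polar medium, going from the gas phase to the SMD (solvation model based on density) continuum model of acetonitrile at B3LYP-D3(BJ)/def2-SVP, in electronic energy, moves the barrier, counted from the reactant at its lowest located minimum, by 0.9 kcal/mol, which counts as about the same. How does the height depend on the functional? A hybrid with a triple-zeta basis yields a barrier of 32.9 kcal/mol in electronic energy above the reactant at its lowest located minimum at PBE0-D3(BJ)/def2-TZVP//B3LYP-D3(BJ)/def2-SVP in the gas phase. What lies on the far side of the saddle point? The product side comes with a reaction energy in electronic energy between the separate, relaxed molecules of the two sides at ωB97M-V/def2-TZVP//B3LYP-D3(BJ)/def2-SVP in the gas phase that comes to -16.5 kcal/mol. The climb itself comes out as a barrier of 37.6 kcal/mol in electronic energy above the reactant at its lowest located minimum at ωB97M-V/def2-TZVP//B3LYP-D3(BJ)/def2-SVP in the gas phase. Set against this number, the blind forecast of 29.0 kcal/mol for the barrier in electronic energy above the reactant at its lowest located minimum at ωB97M-V/def2-TZVP//B3LYP-D3(BJ)/def2-SVP in the gas phase lies 8.6 kcal/mol under the calculated value.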